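The forecaster thought first of a cycloaddition in which a three-atom unit would add across a carbon-carbon double bond in a single event. The drawn structures set the frame. Partner A is `N#C[C:3]#[N+:1][O-:8]`, which bears N1, C3 and O8, and partner B is `[CH2:2]=[C:6](F)C=O`, which bears C2 and C6. In the product `N#C[C:3]1=[N:1][O:8][CH2:2][C@:6]1(F)C=O` a five-membered ring has closed, with two new bonds, C3-C6 and O8-C2. C6 bears the fluorine and the aldehyde group, and C2 is the methylene end of the alkene.

How high would the climb be? The forecaster mistook C3 for the nucleophilic end of its molecule, which in a nitrile oxide is the oxygen, and reasoned that C6 would be made poor in electrons by the fluorine and the aldehyde group, although the electrophilic end of this alkene is in fact C2. It thought that this pairing would nonetheless have to build a quaternary centre at C6. The forecaster argued that the cyano group would drain electron density from its own molecule, so that neither orbital pairing should be well matched with an alkene that it also judged poor in electrons. From this it expected a barrier above that of a simple case of the same kind.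

Which of the two contacts would be the tighter one at the saddle point? The forecaster expected the carbon-carbon contact to be more developed than the carbon-oxygen contact, since, on its mistaken premise about C3, the carbon end should lead the attack while the oxygen would trail toward the methylene. It guessed the lengths accordingly.

Where along the way would the saddle point lie? The forecaster reasoned that the reaction should release much free energy by making two single bonds, and it pictured a saddle point about midway in geometry, which it called central.

Now the geometry of the optimised saddle point, where the reacting atoms form a ring of five atoms and the aldehyde's carbonyl group is s-cis to the reacting double bond beside it. On the carbon-carbon side the structure has a C3-C6 distance of 2.23 Å at the transition state. The forecast of 2.20 Å for C3-C6 is 0.03 Å shorter than the calculated value and counts as a hit.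

The carbon-oxygen side comes next, and there the same structure shows an O8-C2 distance of 2.19 Å. For this contact, the forecast of 2.40 Å for O8-C2 is 0.21 Å longer than the calculated value.

What do these lengths mean in terms of bonding? A convention is needed here: bond orders are Wiberg bond orders in the IAO basis and charges are IAO charges, at B3LYP-D3(BJ)/def2-SVP. By that measure, the bond order of C3-C6 at the transition state, 0.27, and that of O8-C2, 0.28, are about the same. The calculation also yields a synchronicity of 0.97 at the transition state, and the path runs in one stage.

How far has the bonding come? On average the two forming bonds stand at 29% of their change in bond order at the transition state. On the place of the saddle point along the way, the blind forecast that the transition state would be central does not hold: the saddle point is early.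

What does it cost to bring the two molecules into this shape? A word on energies has to come before the answer: unless something else is named, an energy here is a free energy (low modes after Grimme, 1 M) at ωB97M-V/def2-TZVP on geometries from B3LYP-D3(BJ)/def2-SVP in the gas phase, and a barrier is counted from the complex of the two partners. The split of the electronic barrier is as follows: the 22.2 kcal/mol of electronic energy to distort partner A, the 5.5 kcal/mol of electronic energy to distort partner B and the electronic interaction energy of -14.4 kcal/mol between them add up to the barrier of 13.3 kcal/mol in electronic energy above the separated molecules at B3LYP-D3(BJ)/def2-SVP in the gas phase.

What lies at the far end of the path? The ring closure is computed with a reaction energy in free energy (low modes after Grimme, 1 M) between the minima at the two ends of the path at ωB97M-V/def2-TZVP//B3LYP-D3(BJ)/def2-SVP in the gas phase that comes to -37.5 kcal/mol.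

That leaves the height of the climb itself. The calculation finds a barrier in free energy (low modes after Grimme, 1 M) above the complex of the two partners at ωB97M-V/def2-TZVP//B3LYP-D3(BJ)/def2-SVP in the gas phase that comes to 21.1 kcal/mol. The blind forecast of 20.0 kcal/mol for the barrier in free energy (low modes after Grimme, 1 M) above the complex of the two partners at ωB97M-V/def2-TZVP//B3LYP-D3(BJ)/def2-SVP in the gas phase lies 1.1 kcal/mol under the calculated value and counts as a hit.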